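`CCC(=O)[C:10]1=[CH:9][CH2:4][S:7](=O)(=O)[CH2:1][CH:8]=[C:5]1C`

The question is which bonds change in this step and what margin a barrier of its class carries. On the reacting atoms as drawn, S7 carries two oxygens and is joined to the methylene carbons C4 and C1, and next to these stand C9 and C8, each with one hydrogen: `CCC(=O)[C:10]1=[CH:9][CH2:4][S:7](=O)(=O)[CH2:1][CH:8]=[C:5]1C>>CCC(=O)/[C:10]([CH:9]=[CH2:4])=[C:5](\C)[CH:8]=[CH2:1].O=[S:7]=O`. As drawn, from left to right, this step is a cheletropic loss of sulfur dioxide from a 2,7-dihydrothiepine 1,1-dioxide to a hexa-1,3,5-triene whose middle double bond is cis along the chain. In the triene that forms, the chain runs cis through the middle double bond, so the two other groups on that bond, one of them a methyl group, stand cis to each other; whether the bond is labelled E or Z depends only on the priority ranks of its groups. The reactant is a seven-membered ring of six carbons and S7. Beyond C9 stands C10, which bears the propanoyl group, and beyond C8 stands C5, which bears the methyl group. C4-S7 and C1-S7 break, and S7 leaves with its two oxygens as sulfur dioxide. C4-C9 rises to a double bond, as do C8-C1 and C10-C5. C9-C10 drops to a single bond, as does C5-C8. C4 and C1 become the two methylene ends of the triene. A barrier is counted from the reactant at its lowest located minimum; nothing was optimised in a solvent model: the gas-phase geometries are kept, and the energy in such a model is computed on them as they are; every barrier here is an electronic energy at B3LYP-D3(BJ)/def2-SVP. For this step a barrier of 24.3 kcal/mol in the gas phase stands beside one of 25.2 kcal/mol in a conductor-like polarizable continuum model of toluene: the change of medium shifts the barrier by +0.9 kcal/mol. In the class as counted, 137 steps, a median shift of +0.6 kcal/mol is found, and a span of +0.1 kcal/mol to +0.8 kcal/mol for eight of ten; this step, itself counted, lies above that span. If a further step of this class is in question, the class's rule gives that step's barrier in the conductor-like model of toluene as the one in the gas phase plus 0.6 kcal/mol; the margin on that is 0.5 kcal/mol, the span's greatest distance from the median; the margin speaks of the shift alone and leaves open whether the continuum model is right; at 0.5 kcal/mol the margin is over half of the median's 0.6 kcal/mol: the rule says which way the barrier shifts rather than how far. Taking this step as the case, 24.3 kcal/mol plus 0.6 kcal/mol is 24.9 kcal/mol; computed in the conductor-like model of toluene, the barrier is 25.2 kcal/mol; the gap, 0.3 kcal/mol, lies inside the margin; without the 0.6 kcal/mol of the rule the gap is 0.9 kcal/mol; the margin goes by the span's longer side, so a step past the end that lies nearer the median may still be inside it. B3LYP-D3(BJ)/def2-SVP puts this step's gas-phase barrier too low: on the same geometries ωB97M-V/def2-TZVP gives 41.4 kcal/mol.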